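A: Start from the reactant as drawn, `C[c:1]1[nH][cH:2][c:9](N)[c:4]1C`. It is a five-membered ring with one nitrogen that carries a hydrogen. C1 and C2 are the two ring carbons bonded to that nitrogen. C1 bears a methyl group, C2 only a hydrogen. C4, next to C1, bears the other methyl group, and C9, between C4 and C2, bears the amino group.

B: And the product?

A: The product is `C[C:4]1=[C:9](N)[CH:2]2N[C:1]12C`. The bond C1-C2 forms across the ring. That leaves a four-membered carbon ring fused to a three-membered ring in which the nitrogen bridges the two carbons it was already bonded to. The drawing keeps one double bond in the ring, between C4 and C9.

B: So the reacting atoms themselves carry a methyl group and a hydrogen, and the amino group stands on the carbon next to C2. What would one say ahead of any number?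

A: The forecaster reasoned that the closure destroys the stabilization of the flat ring and builds two small rings at once. It reasoned that the reaction should therefore cost a great deal of energy. The forecaster thought the methyl groups would give no help, and it thought the amino group would matter only marginally. The forecaster pictured a transition state that would look like the bicyclic product, and so it expected a late one. The forecaster assumed that bond formation and the loss of the ring's stabilization would go together, so the path should run as one continuous stage.

B: Before we walk the path, fix the conventions.

A: For the energies, unless something else is named, an energy here is an electronic energy at B3LYP-D3(BJ)/def2-SVP in the gas phase, and a barrier is counted from the minimum at the reactant end of the path. For the bonds, by bond order is meant the Wiberg bond order in the IAO basis, by charge the IAO charge.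

B: Then look at the distance between the two carbons beside nitrogen, near the top of the climb.

A: In the calculation, at 26% of the stretch of the path in which the bonds change the electronic energy at B3LYP-D3(BJ)/def2-SVP in the gas phase is 96.6 kcal/mol above the minimum at the reactant end of the path, with C1-C2 at 2.02 Å (bond order 0.46).

B: Where does the saddle point itself lie?

A: Close by: the transition state lies at 29% of the stretch of the path in which the bonds change. On its position, the blind forecast that the transition state would be late does not hold: judged by how far the bond changes have come, the transition state is central.

B: Now follow the same contact further along the stretch.

A: There, at 49% of the stretch of the path in which the bonds change the electronic energy at B3LYP-D3(BJ)/def2-SVP in the gas phase is 94.8 kcal/mol above the minimum at the reactant end of the path, with C1-C2 at 1.89 Å (bond order 0.66).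

B: Is there any pause or second phase along the way?

A: The blind forecast that the path would run in one stage holds: the path runs in one stage.

B: How high is the climb, then?

A: The path's own profile shows a 96.6 kcal/mol barrier in electronic energy above the minimum at the reactant end of the path at B3LYP-D3(BJ)/def2-SVP in the gas phase. A single-point energy on the same geometries yields a 93.9 kcal/mol barrier in electronic energy above the minimum at the reactant end of the path at ωB97M-V/def2-TZVP//B3LYP-D3(BJ)/def2-SVP in the gas phase.

B: And the height that was named in advance?

A: As to the height, the blind forecast of 63.0 kcal/mol for the barrier in electronic energy above the minimum at the reactant end of the path at B3LYP-D3(BJ)/def2-SVP in the gas phase came out 33.6 kcal/mol too low.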